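Start with the groups at the reacting atoms, straight off the drawing: `C[C:2]([CH3:9])=[CH:4][C-:10](C)[N+:6]#[C:8]c1cccc(Cl)c1>>C[C:2](=[CH2:9])/[CH:4]=[C:10](C)\[N:6]=[CH:8]\c1cccc(Cl)c1`. On the left, C9 is a methyl carbon on C2, and C2 carries a second methyl group. C8 has no hydrogen; it carries a meta-chlorophenyl group and stands at the end of a triple bond to N6. The step drawn here, read from left to right, is a [1,6] shift of hydrogen from a methyl group, cis to the dipole on the far carbon of the vinyl group, to the nitrile carbon of a C-vinyl nitrile ylide, giving a 2-azatriene. Now the atoms one by one, for later me. C2 has a double bond to C4, and C4 bears one hydrogen. C10 is bonded to C4 and N6 and bears a methyl group. The formal charges are minus on C10 and plus on N6, and the reactant is neutral overall. The chain C9, C2, C4, C10, N6, C8 has six atoms, with H9 on C9 on the left and on C8 on the right. H9-C9 breaks and H9-C8 forms. C9-C2 rises to a double bond, and C9 is a methylene end in the product. C2-C4 drops to a single bond. C4-C10 rises to a double bond. The triple bond at C8 is drawn as a double bond to nitrogen in the product, where C8 bears the former H9 and the aryl group. The product has no formal charges. The geometries are those optimised in the gas phase, and a solvent model enters by single-point energies on them; every barrier here is an electronic energy at B3LYP-D3(BJ)/def2-SVP; every barrier is taken from the reactant at its lowest located minimum. For this step a barrier of 10.7 kcal/mol in the gas phase stands beside one of 12.1 kcal/mol in a conductor-like polarizable continuum model of acetonitrile; the shift with the change of medium is +1.4 kcal/mol. In the class as counted, 166 steps, the shifts centre on a median of +1.2 kcal/mol, with eight of ten inside +0.8 kcal/mol to +1.5 kcal/mol; this step is one of the counted; it lies within that span. Where a further step of this class comes in, the class's rule gives that step's barrier in the conductor-like model of acetonitrile as the one in the gas phase plus 1.2 kcal/mol, plus or minus 0.4 kcal/mol, the span's greatest distance from the median; the margin tells how well the one medium's barrier can stand in for the other's, nothing on the continuum model's accuracy. This step's barrier by the rule is 10.7 kcal/mol plus 1.2 kcal/mol, which is 11.9 kcal/mol; the barrier computed in the conductor-like model of acetonitrile is 12.1 kcal/mol, and that leaves 0.2 kcal/mol, inside the margin; had nothing been added, 1.4 kcal/mol would lie between the two.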